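We start from the bonds, with the step drawn on the board: `CC(C)(C)[C-:4]([CH:2]=[CH2:5])[N+:3]#[C:8]C>>CC(C)(C)[C:4]1=[CH:2][CH2:5][C:8](C)=[N:3]1`. C8-C5 forms, and that is the one new bond; the drawing has no bond that breaks. C4-C2 rises to a double bond, C2-C5 drops to a single bond, and N3-C8 drops from a triple to a double bond. As drawn, from left to right, this step is a 1,5-electrocyclisation of a C-vinyl nitrile ylide.

Now we look at what sits on the reacting atoms. C5 is the methylene end of the vinyl group and carries two hydrogens. C8 carries a methyl group and is triply bonded to N3 as drawn. C4 holds the formal negative charge and the tert-butyl group, while N3 holds the formal positive charge. The product as drawn holds a five-membered ring with the nitrogen in it.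

So what do we need to ask? How close do C8 and C5 stand at the top of the climb? How much of the new bond exists there, and where do C4-C2, C2-C5 and C4-N3 stand by then? Does charge pass between the two atoms that meet? How high is the step, and where does it end?

The saddle point shows a C8-C5 distance of 2.41 Å at the transition state, and the closed ring has a C8-C5 distance of 1.51 Å at the product end of the path. The bond orders are of Wiberg's kind, in the IAO basis and the charges are IAO charges, at B3LYP-D3(BJ)/def2-SVP. At the saddle point we find C8-C5 with a bond order of 0.32 at the transition state, C4-C2 with a bond order of 1.32 and C2-C5 with a bond order of 1.58. The bond from C4 to the nitrogen shows C4-N3 with a bond order of 1.37. C8-C5 has made 25% of its change in bond order, and this is an early transition state. Along the path the bonds change in one stage.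

What about the charge on the two atoms that meet? At the methyl-bearing end we see a charge of -0.05 e on C8 at the reactant end of the path and a charge of 0.04 e on C8 at the transition state. At the methylene end stand a charge of -0.31 e on C5 at the reactant end of the path and a charge of -0.32 e on C5 at the transition state.

Now the climb itself. Barriers are counted from the minimum at the reactant end of the path; unless something else is named they are given in electronic energy, in the gas phase, at ωB97M-V/def2-TZVP//B3LYP-D3(BJ)/def2-SVP. The calculation gives a 9.6 kcal/mol barrier in electronic energy above the minimum at the reactant end of the path at ωB97M-V/def2-TZVP//B3LYP-D3(BJ)/def2-SVP in the gas phase. Does a surrounding medium move that number? Going from the gas phase to the SMD (solvation model based on density) continuum model of acetonitrile at B3LYP-D3(BJ)/def2-SVP, in electronic energy, moves the barrier, counted from the reactant at its lowest located minimum, by 0.3 kcal/mol, which counts as about the same. And where does the step end? The path closes with a reaction energy of -53.7 kcal/mol in electronic energy between the minima at the two ends of the path at ωB97M-V/def2-TZVP//B3LYP-D3(BJ)/def2-SVP in the gas phase.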